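`CO/[CH:2]=[CH:9]/[CH:4]=[CH2:1].O=[N+]([O-])[CH:8]=[CH2:3]`

Six atoms make up the ring in which the bonds change: C1, C4, C9, C2, C8 and C3. Four of them, C1, C4, C9 and C2, belong to the diene `[CH2:1]=[CH:4]/[CH:9]=[CH:2]/OC`, which is common to all members and bears a methoxy group on C2. The other two, C3 and C8, are the carbons of the double bond of the second reactant, and the group on C8 is what varies. Written out for the nitro member, the reaction is `CO/[CH:2]=[CH:9]/[CH:4]=[CH2:1].O=[N+]([O-])[CH:8]=[CH2:3]>>CO[C@@H:2]1[CH:9]=[CH:4][CH2:1][CH2:3][C@@H:8]1[N+](=O)[O-]`. Two bonds form, C1-C3 and C2-C8. C4-C9 rises to a double bond. C1-C4 drops to a single bond, C9-C2 drops to a single bond and C3-C8 drops to a single bond. The two new bonds differ as drawn: C1-C3 joins two methylene ends, whereas C2-C8 joins the carbon that bears the methoxy group to the carbon that bears the group that varies.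

The second reactants are `[CH2:3]=[CH:8][N+](=O)[O-]` with the nitro group, `[CH2:3]=[CH:8]C(=O)N(C)C` with the dimethylcarbamoyl group, `[CH2:3]=[CH:8]C(=O)OC` with the methoxycarbonyl group and `[CH2:3]=[CH:8]C#N` with the cyano group. Each group stands directly on a reacting atom, and in the product it sits on the ring carbon next to the one with the methoxy group. Sorted by the atom bonded to C8, the dimethylcarbamoyl, methoxycarbonyl and cyano groups are attached through carbon, and the nitro group through nitrogen, which is drawn positive beside a negative oxygen. Among the groups attached through carbon, the dimethylcarbamoyl and methoxycarbonyl groups share a carbonyl carbon, which carries nitrogen in the one and oxygen in the other, whereas the cyano carbon is triply bonded to nitrogen.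

How high is the barrier with each of these groups? Throughout, barriers are counted from the separated molecules; unless something else is named they are given in electronic energy, in the gas phase, at ωB97M-V/def2-TZVP//B3LYP-D3(BJ)/def2-SVP. In rising order of the barrier in electronic energy above the separated molecules at ωB97M-V/def2-TZVP//B3LYP-D3(BJ)/def2-SVP in the gas phase: the nitro member, 11.8 kcal/mol; the dimethylcarbamoyl member, 14.9 kcal/mol; the methoxycarbonyl member, 16.1 kcal/mol, and the cyano member, 17.1 kcal/mol, about the same. The barriers of the series cover a range of 5.3 kcal/mol between the lowest and the highest value of the barrier in electronic energy above the separated molecules at ωB97M-V/def2-TZVP//B3LYP-D3(BJ)/def2-SVP in the gas phase in the series.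

Which other quantity changes from member to member along with these barriers? The reaction energy comes next, the difference between the two separate reactants and the ring.

In rising order of the reaction energy in electronic energy between the separate, relaxed molecules of the two sides at ωB97M-V/def2-TZVP//B3LYP-D3(BJ)/def2-SVP in the gas phase: the nitro member, -45.5 kcal/mol; the cyano member, -42.5 kcal/mol, and the methoxycarbonyl member, -42.1 kcal/mol, and the dimethylcarbamoyl member, -42.0 kcal/mol, about the same.

The reaction energy describes the two ends of the path, and the remaining questions concern the point between them. In what follows, by bond order is meant the Wiberg bond order in the IAO basis, by charge the IAO charge, at B3LYP-D3(BJ)/def2-SVP. Where on the path does the transition state lie? The transition state is early in all four members.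

How far has the bond between the two methylene ends come? C1-C3 has made 47% of its change in bond order at the transition state of the nitro member, and C1-C3 has made 49% of its change in bond order at the transition state of the dimethylcarbamoyl member. C1-C3 has made 49% of its change in bond order at the transition state of the methoxycarbonyl member, and C1-C3 has made 49% of its change in bond order at the transition state of the cyano member.

The other new bond has the group that varies at one of its ends, and the same question applies to it. In rising order of the share of its change in bond order that C2-C8 has made at the transition state: the nitro member, 14%; the cyano member, 21%, and the methoxycarbonyl member, 21%, and the dimethylcarbamoyl member, 22%, about the same.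

Within a single transition state the two new bonds can also be set against each other. At the transition state of the nitro member, C2-C8 is less advanced than C1-C3, and C1-C3 is further along than C2-C8 at the transition state of the dimethylcarbamoyl member. At the transition state of the methoxycarbonyl member, C2-C8 is less advanced than C1-C3, and at the transition state of the cyano member, C2-C8 is less advanced than C1-C3.

What is the distance between the two carbons of that bond at the saddle point? In rising order of the length of C2-C8 at the transition state: the dimethylcarbamoyl member, 2.55 Å, and the cyano member, 2.56 Å, and the methoxycarbonyl member, 2.56 Å, about the same; the nitro member, 2.68 Å.

The last quantity is the charge on the reacting carbons, and the natural place to begin is the atom that carries the group in question. In rising order of the charge on C8 at the transition state: the cyano member, -0.25 e, and the dimethylcarbamoyl member, -0.24 e, and the methoxycarbonyl member, -0.24 e, about the same; the nitro member, -0.16 e.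

Its partner in the new bond is C2, the carbon with the methoxy group, common to all members. The optimised structures have C2 with a charge of 0.09 e at the transition state of the dimethylcarbamoyl member and C2 with a charge of 0.11 e at the transition state of the methoxycarbonyl member. For the remaining two groups, the calculation has C2 with a charge of 0.12 e at the transition state of the cyano member and C2 with a charge of 0.12 e at the transition state of the nitro member.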